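Which bonds have to be made and broken to turn the left side of `C/[N:2]=[CH:6]/[CH-:9][N+:7]#[C:4]c1cccc(C#N)c1>>C[n:2]1[cH:6][cH:9][n:7][c:4]1-c1cccc(C#N)c1` into the right side?

The bond to make is C4-N2, and the list of bonds to break is empty. As drawn, from left to right, this step is a ring closure of a C-imidoyl nitrile ylide to an imidazole. On the left stands an open chain: a methyl group on N2, N2 joined to C6 by a double bond, C6 joined to C9, C9 joined to N7, and N7 joined to C4 by a triple bond. C4 carries a phenyl ring, and that ring has a cyano group in the meta position. C6 and C9 each carry one hydrogen. Formal charges are drawn on two neighbours: minus on C9, plus on N7. On the right stands a neutral molecule with a five-membered ring that holds two nitrogen atoms. C6-N2 drops to a single bond, and C9-C6 rises to a double bond. C4-N7, triple on the left, is a double bond on the right. On the right, N2 has three carbon neighbours: the methyl carbon, C6 and C4. C4 has two nitrogen neighbours, N2 and N7, and its third partner is the phenyl ring.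

The comparison is of electronic energies in the gas phase; both levels are run on one set of geometries, from B3LYP-D3(BJ)/def2-SVP; a reaction energy is the difference between the reactant and the product, each at its lowest located minimum. This step's reaction energy is -59.2 kcal/mol at B3LYP-D3(BJ)/def2-SVP and -56.7 kcal/mol at B3LYP-D3(BJ)/def2-TZVP, a shift of +2.5 kcal/mol. Among the 77 steps counted for this class, shifts run from +2.5 kcal/mol to +3.7 kcal/mol in eight cases of ten, with a median of +2.9 kcal/mol; among those counted, this step lies at the lower end of that span. On a further step of the class, add 2.9 kcal/mol to the value at B3LYP-D3(BJ)/def2-SVP, and the result estimates that step's reaction energy at B3LYP-D3(BJ)/def2-TZVP, allowing 0.8 kcal/mol, as far as that span reaches from the median; what the margin covers is the shift's spread among the counted steps, not the error of either level. On this step: -59.2 kcal/mol plus 2.9 kcal/mol gives -56.3 kcal/mol; the value computed at B3LYP-D3(BJ)/def2-TZVP is -56.7 kcal/mol, a gap of 0.4 kcal/mol, inside the margin; if the 2.9 kcal/mol is left out, the gap comes to 2.5 kcal/mol. With the geometries unchanged, a better level, ωB97M-V/def2-TZVP, gives this step a reaction energy of -66.8 kcal/mol.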